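The ring where the bonds change has six atoms at the saddle point of this reaction: `Cl[C:8]1=[CH:3]C[CH:6]=[CH:2]1.C/[N:5]=[CH:1]/c1ccccc1Cl>>C[N:5]1[C@@H:6]2C[C@@H:3]([C:8](Cl)=[CH:2]2)[C@@H:1]1c1ccccc1Cl`. Going round it, they are C3, C8, C2, C6, N5 and C1, and the saddle point is the exo one. As drawn, from left to right, this step is a hetero-Diels-Alder reaction of a diene with a heterodienophile.

Now the drawing, read the way I read any new substrate. The five-membered ring has a chlorine on C8 and a methylene carbon between C3 and C6. The other partner carries a methyl group on N5 and an ortho-chlorophenyl group on C1. C3-C1 forms and C6-N5 forms, and these are the two new bonds. C3-C8, C2-C6 and C1-N5 each drop to a single bond, while C8-C2 rises to a double bond. In the product, the methylene carbon bridges C3 and C6.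

Three plain questions stay open. How high is the barrier, what is the reaction energy, and how far do these numbers differ from level to level?

The saddle point and the minima on both sides were optimised at B3LYP-D3(BJ)/def2-SVP, and each other level here is a single point on those geometries. Energies are given in electronic energy at B3LYP-D3(BJ)/def2-SVP in the gas phase and a barrier is counted from the separated molecules, unless something else is named. For the climb to the saddle point, the calculation gives a barrier that comes to 15.1 kcal/mol above the separated molecules, in electronic energy at B3LYP-D3(BJ)/def2-SVP in the gas phase. The step comes with a reaction energy of -17.8 kcal/mol between the separate, relaxed molecules of the two sides, in electronic energy at B3LYP-D3(BJ)/def2-SVP in the gas phase.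

Next is B3LYP/def2-SVP, which shares its basis set with the level of the geometries. What does it say on those same geometries? It puts the step at a barrier that comes to 28.1 kcal/mol above the separated molecules, in electronic energy at B3LYP/def2-SVP//B3LYP-D3(BJ)/def2-SVP in the gas phase. Beside that stands a reaction energy of -5.9 kcal/mol between the separate, relaxed molecules of the two sides, in electronic energy at B3LYP/def2-SVP//B3LYP-D3(BJ)/def2-SVP in the gas phase. With B3LYP-D3(BJ)/def2-SVP as the reference, B3LYP/def2-SVP//B3LYP-D3(BJ)/def2-SVP gives a barrier, counted from the separated molecules, that is 13.0 kcal/mol higher, in electronic energy in the gas phase.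

Now swap the basis set and look at B3LYP/6-31G(d). On the same geometries the calculation yields a barrier that comes to 28.5 kcal/mol above the separated molecules, in electronic energy at B3LYP/6-31G(d)//B3LYP-D3(BJ)/def2-SVP in the gas phase. The two sides are then separated by a reaction energy of -4.9 kcal/mol between the separate, relaxed molecules of the two sides, in electronic energy at B3LYP/6-31G(d)//B3LYP-D3(BJ)/def2-SVP in the gas phase. With B3LYP-D3(BJ)/def2-SVP as the reference, B3LYP/6-31G(d)//B3LYP-D3(BJ)/def2-SVP gives a barrier, counted from the separated molecules, that is 13.4 kcal/mol higher, in electronic energy in the gas phase.

Two levels with a different name and a different basis set remain, and M06-2X/def2-TZVP comes up first. Its figure for the saddle point is a barrier that comes to 20.6 kcal/mol above the separated molecules, in electronic energy at M06-2X/def2-TZVP//B3LYP-D3(BJ)/def2-SVP in the gas phase. The step then carries a reaction energy of -16.8 kcal/mol between the separate, relaxed molecules of the two sides, in electronic energy at M06-2X/def2-TZVP//B3LYP-D3(BJ)/def2-SVP in the gas phase. With B3LYP-D3(BJ)/def2-SVP as the reference, M06-2X/def2-TZVP//B3LYP-D3(BJ)/def2-SVP gives a barrier, counted from the separated molecules, that is 5.5 kcal/mol higher, in electronic energy in the gas phase.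

The remaining one is ωB97X-D/def2-TZVP. For the saddle point we get a barrier that comes to 23.2 kcal/mol above the separated molecules, in electronic energy at ωB97X-D/def2-TZVP//B3LYP-D3(BJ)/def2-SVP in the gas phase. The two sides stand apart by a reaction energy of -17.5 kcal/mol between the separate, relaxed molecules of the two sides, in electronic energy at ωB97X-D/def2-TZVP//B3LYP-D3(BJ)/def2-SVP in the gas phase. With B3LYP-D3(BJ)/def2-SVP as the reference, ωB97X-D/def2-TZVP//B3LYP-D3(BJ)/def2-SVP gives a barrier, counted from the separated molecules, that is 8.1 kcal/mol higher, in electronic energy in the gas phase.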